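Read from the left of `C[CH:3](N)[NH:4][C:7](N)=O>>[H]/[N:4]=[C:3](\C)N.N[CH:7]=O`, C3 carries a methyl group, an amino group and H3, and N4, which bears one hydrogen, joins it to C7, the carbonyl carbon of a urea unit whose other nitrogen is a plain amino group. The steps classed with this one are steps that start from one molecule, taken from two public data sets and computed anew; they share one pattern of bonds with it: a carbon-hydrogen bond forms, a carbon-hydrogen bond breaks, a carbon-nitrogen bond breaks and a carbon-nitrogen single bond becomes a double bond. In the steps of one class the same bonds change and the same ones share an atom; the members have at most 10 non-hydrogen atoms. The reactant, `C[CH:3](N)[NH:4][C:7](N)=O`, is one open-chain molecule, a urea with an aminoethyl group on N4, and all three species are neutral as drawn. N4 stands between the two carbons that exchange H3. C3-H3 breaks and C7-H3 forms, so the hydrogen passes from the carbon with the methyl group to the carbonyl carbon. N4-C7 breaks, and this bond is the one that parts the molecule into two. C3-N4 rises to a double bond. At the saddle point the reacting atoms C3, N4, C7 and H3 form a ring of four atoms. The products are acetamidine, `[H]/[N:4]=[C:3](\C)N`, in which C3 has lost its hydrogen and N4 is an imine nitrogen bearing one hydrogen, and formamide, `N[CH:7]=O`, in which the former H3 stands on C7 where N4 stood. B3LYP-D3(BJ)/def2-SVP, gas phase, for energies, geometries and harmonic frequencies alike; in this class one molecule passes through the saddle point, and both barriers count from the minimum at the reactant end of the path. At absolute zero the vibrations still hold energy, the zero-point energy; its change up to the saddle point corrects the electronic barrier. This step's barrier: 77.4 kcal/mol in electronic energy, 73.7 kcal/mol with zero-point energy; the correction is -3.7 kcal/mol. Four in five of 83 counted steps of the class show a correction from -5.1 kcal/mol to -3.6 kcal/mol, median -4.1 kcal/mol; this step's correction lies inside that range. On a further step of the class take 4.1 kcal/mol off the electronic barrier and keep a margin of 1.0 kcal/mol: that held in at least four of five counted steps. What the median correction gives here, 73.3 kcal/mol, misses the computed 73.7 kcal/mol by 0.4 kcal/mol: inside the margin.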